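Which bonds change in `CCOC(=O)[CH2:1][C:5](C)(C)[N+:7](=[O:2])[O-:3]>>CCOC(=O)[CH:1]=[C:5](C)C.[N:7](=[O:2])[OH:3]`, and how high is the barrier of this step?

H1-O3 has to form, and H1-C1 and C5-N7 have to break. The step drawn here, read from left to right, is a five-centre loss of nitrous acid from a nitroalkane. The reactant, `CCOC(=O)[CH2:1][C:5](C)(C)[N+:7](=[O:2])[O-:3]`, is an ethyl ester with a nitro group on its carbon chain. C1 is the methylene carbon, joined to the ester carbonyl carbon on one side and to C5 on the other, and H1 is one of its two hydrogens. C5 bears two methyl groups and N7, and it has no hydrogen of its own. N7 is the nitro nitrogen with a formal positive charge; it is joined to O2 by a double bond and to O3 by a single bond, and O3 carries the formal negative charge. H1 on C1 and O3 on N7 stand at the two ends of the chain of atoms C1, C5, N7. C1-C5 rises to a double bond in `CCOC(=O)[CH:1]=[C:5](C)C`, where C1 bears the ester group and its remaining hydrogen and C5 bears the two methyl groups. The second product, `[O:2]=[N:7][OH:3]`, is nitrous acid, with the former H1 now on O3.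

Counted from the reactant at its lowest located minimum: electronic energies, gas phase, geometries from B3LYP-D3(BJ)/def2-SVP throughout. This step's barrier reads 38.9 kcal/mol at B3LYP-D3(BJ)/def2-SVP and 42.3 kcal/mol at ωB97M-V/def2-TZVP, a move by +3.4 kcal/mol. In its class 94 steps are computed alike, median move +3.1 kcal/mol; the middle eight tenths reach from +2.5 kcal/mol to +4.5 kcal/mol: this step lies inside that span. For a next step computed alike, put the ωB97M-V/def2-TZVP barrier at the B3LYP-D3(BJ)/def2-SVP barrier plus the class's median, allowance 1.4 kcal/mol: the sum lay that near in eight of ten or more of the steps counted. Taken as it is, this step's barrier at B3LYP-D3(BJ)/def2-SVP misses the one at ωB97M-V/def2-TZVP by 3.4 kcal/mol; once the median is added the distance is 0.3 kcal/mol (the sum: 42.0 kcal/mol): within the allowance. This step is not among the 94 steps counted.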